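Two bonds have to be made in `[CH:4]#[N+:1][NH-:2].C/[CH:9]=[CH:8]\C#N>>C[C@H:9]1[CH:4]=[N:1][NH:2][C@H:8]1C#N`: C4-C9 and N2-C8. The step drawn here, read from left to right, is a 1,3-dipolar cycloaddition of a nitrile imine to an alkene. The nitrile imine `[CH:4]#[N+:1][NH-:2]` is a chain of three atoms: C4 carries one hydrogen and is triply bonded to N1, which bears the formal positive charge, and N2 carries one hydrogen and the formal negative charge. The alkene `C/[CH:9]=[CH:8]\C#N` has its double bond between C8 and C9; C8 bears the cyano group, C9 bears a methyl group, and the two groups stand cis across that bond as drawn. In the product `C[C@H:9]1[CH:4]=[N:1][NH:2][C@H:8]1C#N`, C9-C8 drops to a single bond and C4-N1, triple in the nitrile imine, is a double bond. This product is a neutral five-membered ring with stereocentres at C8 and C9. Nothing was optimised in a solvent model: the gas-phase geometries are kept, and the energy in such a model is computed on them as they are; each barrier stands above the separated molecules; barriers are told in electronic energy, at B3LYP-D3(BJ)/def2-SVP. For this step a barrier of 2.6 kcal/mol in the gas phase stands beside one of 3.4 kcal/mol in a conductor-like polarizable continuum model of toluene; that makes a shift of +0.8 kcal/mol. In the class as counted, 217 steps, the median of the shifts is +1.2 kcal/mol, and +0.8 kcal/mol to +1.7 kcal/mol is the span of eight in ten; this step is one of the counted; it lies at the lower edge of that span. Should a further step of the class come up, add 1.2 kcal/mol to the value in the gas phase, and the result estimates that step's barrier in the conductor-like model of toluene, plus or minus 0.5 kcal/mol, the span's greatest distance from the median; the margin is as wide as the shift scatters in the class and says nothing of a model's accuracy. On the present step 2.6 kcal/mol plus 1.2 kcal/mol comes out at 3.8 kcal/mol; computed in the conductor-like model of toluene, the barrier is 3.4 kcal/mol, so that 0.4 kcal/mol lies between the two, inside the margin; without the 1.2 kcal/mol of the rule the gap is 0.8 kcal/mol.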